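Which bonds have to be made and which have to give way in `O=[C:7]=[CH:9]F.O=[N+]([O-])c1cccc([CH:2]=[O:1])c1>>O=[N+]([O-])c1cccc([C@@H:2]2[C@@H:9](F)[C:7](=O)[O:1]2)c1`? Two bonds form, C9-C2 and C7-O1. No bond on the left of the arrow is lost altogether: C9-C7 drops to a single bond, and C2-O1 drops to a single bond.

Now take the partners one at a time. What have you got on the one side? You have fluoroketene, `O=[C:7]=[CH:9]F`. Its C7 carries a double bond to its oxygen and a double bond to C9, and C9 carries one fluorine and one hydrogen.

And the other partner? That is `[O:1]=[CH:2]c1cccc([N+](=O)[O-])c1`, a six-membered aryl ring with an aldehyde group and a nitro group in a meta relation. C2 is the aldehyde carbon, bearing one hydrogen and the aryl ring, and O1 is its oxygen.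

What do you get when you join them? Walk round the atoms with me: C2 is bonded to C9, C9 to C7, C7 to O1, and O1 is still on C2. That walk closes on itself after four atoms, so the product `O=C1O[C@H](c2cccc([N+](=O)[O-])c2)[C@H]1F` holds a four-membered ring, a lactone.

Check each atom in the product. C7 now has a double bond to its own oxygen, which stays outside the ring, and single bonds to C9 and O1. C2 has four neighbours: its hydrogen, the aryl ring, C9 and O1. C9 has its fluorine, its hydrogen, C7 and C2. You can see that C2 and C9 are both stereocentres as drawn. The nitro group and the aryl ring stand unchanged on both sides of the arrow, and none of their atoms carries a label.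

How high is the barrier to this ring closure?

Each number in a solvent rests on single points at the gas-phase geometries, in electronic energy at B3LYP-D3(BJ)/def2-SVP, and is set against the gas phase; the barrier is counted from the complex of the two partners; up to 0.5 kcal/mol counts as about the same. The calculation gives this step a barrier of 13.7 kcal/mol in the gas phase. In acetonitrile the conductor-like model lowers the barrier by 2.8 kcal/mol and SMD lowers it by 3.5 kcal/mol. In toluene the conductor-like model lowers the barrier by 1.3 kcal/mol and SMD lowers it by 1.7 kcal/mol. Of the two solvents in the conductor-like model, acetonitrile gives the lower barrier, by 1.5 kcal/mol. The charges are IAO charges. The labelled atoms are C7 and C9 of the ketene and C2 and O1 of the aldehyde group, and at them C9-C2 and C7-O1 form, and C9-C7 and C2-O1 each drop to a single bond. The labelled atoms bear 0.11 e less charge, whatever its sign, at the transition state than at the reactant end of the path. Of every 100 steps computed alike whose labelled atoms bear over 0.10 e less charge, signs aside, at the transition state, acetonitrile in the conductor-like model lowers the barrier in 31, leaves it about the same in 35 and raises it in 34: this step is one of the 31 with the lower barrier; in SMD acetonitrile lowers this step's barrier.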